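The bonds to make and break can be read straight off the drawing: `c1c(-c2[c:9]c(N(C[CH:6]=[CH2:7])C(C)=O)[n+](cc2)[O-])cccc1>>c1ccccc1-c1[c:9]2c([n+](cc1)[O-])N(C(C)=O)C[C@@H:6]2[CH2:7]`. C6-C9 forms. Nothing is drawn as breaking. C7-C6 becomes a single bond. As drawn, the step is a closure of a five-membered ring by an aryl radical onto an allyl group.

Now for what sits around those atoms. In the reactant, C9 carries the unpaired electron, on the six-membered ring with the positively charged nitrogen and its negatively charged oxygen. One ring neighbour of C9 bears the phenyl group. The other bears the amide nitrogen, which carries an acetyl group and the allyl chain. On that chain, C6 is the inner alkene carbon and C7 the terminal methylene. In the product, C7 carries the unpaired electron, as a methylene group on C6.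

A chemist looking at this drawing has three plain questions. How close are the two joining carbons at the transition state? How much has the alkene bond stretched there? And how high is the climb?

For the joining carbons, the calculation gives C6-C9 at 2.32 Å at the saddle point, alongside C7-C6 measuring 1.34 Å in the transition state. For comparison, the two other structures have C7-C6 measuring 1.32 Å at the start of the path, C7-C6 measuring 1.48 Å at the path's product end and C6-C9 measuring 1.53 Å at the product end.

Now the energies: the measure is gas-phase free energy (Grimme's treatment of low modes, 298 K, 1 atm), from the path's first minimum. Behind energies and geometries stands OrbMol v2, a neural network potential. The calculation puts this step at a 3.3 kcal/mol barrier. Where does the step finish? It comes with a reaction energy of -30.4 kcal/mol, from one end of the path to the other. The barrier comes from a single starting conformer. The potential mimics ωB97M-V in def2-TZVPD.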